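The bonds to be made and broken are read off the labelled reaction `COC(=O)[N-:4][N+:1](C)=[CH2:6].C[CH:8]=[CH2:7]>>COC(=O)[N:4]1[N:1](C)[CH2:6][C@@H:8](C)[CH2:7]1`. The step drawn here, read from left to right, is a 1,3-dipolar cycloaddition of an azomethine imine to an alkene. The left side holds two molecules. The azomethine imine `COC(=O)[N-:4][N+:1](C)=[CH2:6]` contains a chain of three atoms, N4, N1 and C6, with a formal negative charge on N4 and a formal positive charge on N1. A methoxycarbonyl group stands on N4 and a methyl group on N1, and a double bond joins N1 to the methylene carbon C6. The alkene `C[CH:8]=[CH2:7]` is propene, with a double bond between C8, which bears a methyl group, and the methylene carbon C7. Two bonds form: C6-C8 joins the carbon end of the dipole to the methyl-bearing alkene carbon, and N4-C7 joins the nitrogen end of the dipole to the methylene carbon of the alkene. C6-N1 drops to a single bond, and C8-C7 drops to a single bond. The product `COC(=O)[N:4]1[N:1](C)[CH2:6][C@@H:8](C)[CH2:7]1` is one neutral molecule with a five-membered ring made up of N4, N1, C6, C8 and C7. C8 now carries a hydrogen, the methyl group, C6 and C7, and is drawn as a stereocentre of one defined configuration. All energies are electronic energies in the gas phase; by reaction energy is meant the difference between the separate, relaxed molecules of the two sides; the geometries come from B3LYP-D3(BJ)/def2-SVP and stay the same at both levels. From M06-2X/def2-TZVP to ωB97M-V/def2-TZVP this step's reaction energy goes from -48.8 kcal/mol to -51.6 kcal/mol: a shift of -2.8 kcal/mol. Over 238 counted steps of this class, the median shift is -2.9 kcal/mol and eight of ten fall between -3.4 kcal/mol and -2.3 kcal/mol; this step, one of those counted, lies inside that span. For a further step in this class, take 2.9 kcal/mol off its reaction energy at M06-2X/def2-TZVP to estimate the one at ωB97M-V/def2-TZVP; the margin is 0.6 kcal/mol, as far as that span reaches from the median; the margin is on the shift between the two levels alone, not on how accurate either level is. Worked on this step, -48.8 kcal/mol less 2.9 kcal/mol makes -51.7 kcal/mol; the value computed at ωB97M-V/def2-TZVP is -51.6 kcal/mol; the difference, 0.1 kcal/mol, is inside the margin.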